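Note to self: start with what sits on and next to the reacting atoms in `FC(F)(F)OC[C:8](COC(F)(F)F)=[O+:1][O-:2].C[OH:7]>>C[O:7][C:8](COC(F)(F)F)(COC(F)(F)F)[O:1][OH:2]`. C8 bears no hydrogen. Besides O1, it carries two identical arms, and each arm is a methylene group joined through an ether oxygen to a trifluoromethyl group. Walking out from C8 along either arm, I meet the methylene carbon, then the ether oxygen, then the carbon with its three fluorines. O1 is drawn with a double bond to C8, a single bond to O2 and a formal plus charge. O2 is the terminal oxygen, with a formal minus charge and nothing else attached. The other molecule is methanol, `C[OH:7]`. Its O7 carries a methyl group and H7, and those two are all that O7 holds.

As drawn, from left to right, this step is a gas-phase addition of the O-H bond of a single water or alcohol molecule across a carbonyl oxide.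

Now the bookkeeping, atom by atom. C8-O7 forms, which joins the methanol oxygen to the central carbon of the carbonyl oxide. O7-H7 breaks. O2-H7 forms, which places H7 on the terminal oxygen. That makes three drawn bonds that form or break: two new ones and one lost. C8-O1 drops to a single bond. Both formal charges are gone from the drawing of the product, `COC(COC(F)(F)F)(COC(F)(F)F)OO`.

Reading that product from the centre out, C8 now holds four single bonds: one to O7, one to O1 and one to each methylene carbon. O7 keeps its methyl group, which gives a methoxy group on C8. O1 links C8 to O2, and O2 ends in H7, which gives a hydroperoxide group on the same carbon. The link between the two oxygens of the carbonyl oxide is present on both sides of the arrow. Neither arm changes as drawn: each methylene group, ether oxygen and trifluoromethyl group appears in the product just as it does in the reactant. Nothing leaves, and the product holds every atom of both molecules. H7 is the one atom that changes its partner outright, going from O7 to O2, while O7 gains C8 as a new neighbour.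

At B3LYP-D3(BJ)/def2-SVP in the gas phase: electronic energies, counted from the complex of the two partners; a bond's progress is the share made of its change in Wiberg bond order between the path's two ends.

The barrier comes to 6.9 kcal/mol, the reaction energy to -33.2 kcal/mol.

At the saddle point C8-O7 measures 2.01 Å (bond order 0.33), O2-H7 measures 1.46 Å (bond order 0.28) and O7-H7 measures 1.07 Å (bond order 0.60).

The 79 steps of its class, computed alike, have a median of 27% for how far the three forming and breaking bonds have come at the saddle point, and eight of ten lie between 20% and 32%; here it is 26% on the mean: this step lies inside that span.

Cut in two at their median reaction energy, -31.0 kcal/mol, these steps part so: the more downhill half has its saddle points at a median of 23%, the other half at 29%: in this class the bonds have come less far at the saddle points of the more downhill steps; this step is of the more downhill half.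

Its class beside two others computed alike, in the order of their median reaction energies; each gives that median and the median of how far the bonds have come at the saddle points: a 1,3-dipolar cycloaddition of a diazo compound to an alkyne, 277 steps: -44.4 kcal/mol, 26%; this step's class, 79 steps: -31.0 kcal/mol, 27%; a 1,5-shift of an acyl group between the two oxygens of an enol ester of a 1,3-dicarbonyl compound, 213 steps: +0.2 kcal/mol, 50%.

A next step of this step's class has 7 points to allow for around the class's median: eight of ten or more of its steps keep within that; less far the more downhill that next step is.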